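Bonds to settle in `N#CC[C:3]#[N+:10][CH-:7]/[CH:9]=[CH:4]\[CH3:1]>>N#CC/[CH:3]=[N:10]/[CH:7]=[CH:9]\[CH:4]=[CH2:1]`: H1-C3 forms and H1-C1 breaks. The step drawn here, read from left to right, is a [1,6] shift of hydrogen from a methyl group, cis to the dipole on the far carbon of the vinyl group, to the nitrile carbon of a C-vinyl nitrile ylide, giving a 2-azatriene. The reactant is an open chain with formal charges: N10 carries the plus and C7 the minus. C3 bears the cyanomethyl group and a triple bond to N10. N10 is joined to C7, which bears one hydrogen and links on to C9. C9 and C4 share the drawn double bond, and C4 bears C1, the methyl carbon with H1 among its three hydrogens. The product is neutral as drawn. C1-C4 rises to a double bond, C4-C9 drops to a single bond, and C9-C7 rises to a double bond. C3 now bears the former H1 beside the cyanomethyl group and is doubly bonded to N10, and C1 is a methylene end. Geometries from B3LYP-D3(BJ)/def2-SVP; on them electronic energies in the gas phase, barriers from the reactant at its lowest located minimum. The barrier of this step: 14.0 kcal/mol at B3LYP-D3(BJ)/def2-SVP; 15.6 kcal/mol at B3LYP-D3(BJ)/def2-TZVP; the move, +1.6 kcal/mol. Over 166 steps of the class, computed alike, that change has a median of +1.4 kcal/mol; its middle eight tenths run from +1.1 kcal/mol to +1.7 kcal/mol: this step lies inside that span. With the median of the class added, the barrier at B3LYP-D3(BJ)/def2-SVP met the one at B3LYP-D3(BJ)/def2-TZVP within 0.3 kcal/mol in eight of ten or more of the counted steps; the same sum and allowance serve for a next step computed alike. The bare distance between this step's two barriers is 1.6 kcal/mol; the sum with the median, 15.4 kcal/mol, is 0.2 kcal/mol off, within the allowance. This step does not belong to the 166 steps counted.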